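Which bonds change in `C[C:2](=[CH2:9])/[CH:7]=[CH:10]\[CH:8]=[CH:4]/[CH2:11]c1ccccc1>>C/[C:2]([CH3:9])=[CH:7]/[CH:10]=[CH:8]\[CH:4]=[CH:11]\c1ccccc1`, and what barrier does this step have? The bond to be made is H11-C9 and the bond to be broken is H11-C11. As drawn, from left to right, this step is a [1,7]-sigmatropic hydrogen shift.

The reactant is an open chain of seven carbons, running C9, C2, C7, C10, C8, C4, C11, with three double bonds alternating with single bonds along it: C2-C9, C10-C7 and C4-C8. Of these, C10-C7 and C4-C8 are both drawn cis. C9 is the unsubstituted end of the chain, a methylene carbon with two hydrogens and a double bond to C2. C2 carries a methyl group as its branch. At the other end of the chain, C11 is a saturated carbon bearing the phenyl ring, H11, another hydrogen and C4. The two carbons that exchange H11 are therefore the two ends of the seven-carbon chain.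

All six bonds of the chain between these ends change order. C2-C9 drops to a single bond and C7-C2 rises to a double bond. C10-C7 drops to a single bond and C8-C10 rises to a double bond. C4-C8 drops to a single bond and C11-C4 rises to a double bond. In the product C9 is a methyl carbon bearing the former H11, so C2 now carries two methyl groups. C11 bears the phenyl ring and one hydrogen. The new double bond C8-C10 is drawn cis and the new double bond C11-C4 is drawn trans.

The geometries come from B3LYP-D3(BJ)/def2-SVP; the barriers, electronic energies in the gas phase, count from the reactant at its lowest located minimum. At B3LYP-D3(BJ)/def2-SVP this step's barrier is 16.3 kcal/mol, at ωB97M-V/def2-TZVP 23.0 kcal/mol: a move by +6.7 kcal/mol. Of its class 151 steps are computed alike: for them that move has a median of +6.5 kcal/mol, and eight of ten lie between +5.7 kcal/mol and +7.3 kcal/mol: this step lies inside that span. In eight of ten or more of these steps the class's median, added to the barrier at B3LYP-D3(BJ)/def2-SVP, gave the barrier at ωB97M-V/def2-TZVP to within 0.8 kcal/mol: on a next step of the class computed alike allow for that much. For this step the sum is 22.8 kcal/mol and the barrier at ωB97M-V/def2-TZVP 23.0 kcal/mol: 0.2 kcal/mol apart, within the allowance.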